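Which bonds have to be broken and which made, atom by atom, in `CO[C:5]1=[CH:10][C@H:4]2[C:2](=O)[O:7][C@@H:1]1[C:11](C)=[C:6]2C(F)(F)F>>CO[c:5]1[cH:10][cH:4][c:6](C(F)(F)F)[c:11](C)[cH:1]1.O=[C:2]=[O:7]`?

The step drawn here, read from left to right, is a retro-Diels-Alder loss of carbon dioxide from the bicyclic adduct of a 2-pyrone and an alkyne.

Two bonds break, C4-C2 and C1-O7. No bond forms between atoms that stand apart in the reactant: every other change is a change of order between atoms already joined.

What does the reactant look like around those two bonds? It is a bicycle whose bridgeheads are C1 and C4, each bearing one hydrogen. Three bridges join them, and any two of the bridges close a six-membered ring with the bridgeheads. One bridge is the double bond C10-C5: C5 carries the methoxy group and is bonded to C1, while C10 carries a hydrogen and is bonded to C4. Another is the double bond C6-C11: C11 carries the methyl group and is bonded to C1, while C6 carries the trifluoromethyl group and is bonded to C4. The third is the ester unit: C2 is bonded to C4 and carries the carbonyl oxygen, and O7 links C2 to C1.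

What changes at the bridgeheads? At C4 the bond C4-C2 breaks, and C4-C10 and C4-C6 gain double-bond character. At C1 the bond C1-O7 breaks, and C5-C1 and C1-C11 gain double-bond character. C10-C5 and C6-C11, double bonds as drawn in the reactant, give up double-bond character.

And the ester unit? O7-C2 rises to a double bond, beside the carbonyl bond that C2 already has.

What is new in the products? The six carbons C1, C4, C5, C6, C10 and C11 now make up a benzene ring, and C1 and C4 each bear a hydrogen as their one substituent. C2 and O7 stand apart in carbon dioxide.

Counted from the reactant at its lowest located minimum; in this class one molecule passes through the saddle point; all at B3LYP-D3(BJ)/def2-SVP, geometries and harmonic frequencies too, as an ideal gas at 298.15 K and 1 atm.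

From electronic to Gibbs free energy a barrier adds three changes: zero-point energy, thermal enthalpy, and entropy times minus the temperature.

In electronic energy 19.1 kcal/mol, in free energy 16.8 kcal/mol: this reaction's correction comes to -2.3 kcal/mol.

The entropy term alone comes to -0.5 kcal/mol: a single molecule keeps its translation and nearly all its rotation on the way to the saddle point.

Four in five of 163 counted reactions of the class show a correction from -2.2 kcal/mol to -1.5 kcal/mol, median -1.9 kcal/mol; here it lies under that range.

For a further reaction of the class: its electronic barrier less 1.9 kcal/mol, margin 0.4 kcal/mol: enough in at least four of five counted reactions.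

What the median correction gives here, 17.2 kcal/mol, misses the computed 16.8 kcal/mol by 0.4 kcal/mol: inside the margin; the margin is the longer of that range's two sides from the median, so a reaction beyond the end nearer the median can still lie inside it.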